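The case under discussion is the ring opening `O=[C:2]1CC[CH2:8][NH:4]1>>[H]/[N:4]=[CH:8]/CC[CH:2]=O`. Energies are given in electronic energy at B97-D3/def2-mSVP in the gas phase, unless something else is named, and a barrier is counted from the reactant as the data set optimised it. The energies at B97-D3/def2-mSVP are those of the data set of Grambow, Pattanaik and Green; the set checked that the motion of the imaginary mode fits the bonds that change and reports no path followed down from the saddle point; bond orders, charges and any energy named at B3LYP-D3(BJ)/def2-SVP are ours, on the data set's geometries. How high is the barrier, and how do C2-H8 and C2-N4 stand against each other in their progress at the transition state?

The solution begins with the drawn structures. The reactant `O=[C:2]1CC[CH2:8][NH:4]1` is a ring of five atoms in which the carbonyl carbon C2 is bonded to N4, and N4 is bonded to C8, a ring carbon that carries H8. The product `[H]/[N:4]=[CH:8]/CC[CH:2]=O` is an open chain with an aldehyde group at one terminus and an imine group at the other. Setting the two drawings side by side gives the list of changes. C2-N4 breaks, and with it the ring opens. C8-H8 breaks. C2-H8 forms, which turns the carbonyl carbon into an aldehyde carbon. C8-N4 rises to a double bond. The atoms C2, N4, C8 and H8 make up a ring of four atoms at the saddle point, with the hydrogen held between the two carbons.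

What remains open is how the hydrogen is shared between C8 and C2, how much of the amide bond is left, and what all this costs. On distances, the calculation gives C2-H8 at 1.41 Å and C8-H8 at 1.61 Å and C2-N4 at 1.77 Å at the transition state. For comparison, the same geometries show C8-H8 measuring 1.10 Å in the reactant as the data set optimised it and C2-N4 measuring 1.38 Å.

Distances alone give no share of change for a bond. For that purpose, the bond orders are of Wiberg's kind, in the IAO basis and the charges are IAO charges, at B3LYP-D3(BJ)/def2-SVP on the data set's geometries. The saddle point carries a C2-H8 bond order of 0.46 at the transition state and a C2-N4 bond order of 0.60. The breaking bond to hydrogen shows a C8-H8 bond order of 0.32, and the bond that becomes the imine shows a C8-N4 bond order of 1.30. How far has each of the two bonds at C2 come? In shares of change, C2-H8 stands at 51% of its change in bond order, and C2-N4 stands at 51% of its change in bond order. On the comparison asked for, C2-H8 and C2-N4 are about equally far along at the transition state. For the third bond, C8-H8 stands at 66% of its change in bond order at the transition state. Where does the saddle point lie between the two sides? By these shares, the transition state is central.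

What does it cost to reach this four-membered arrangement? The calculation gives a barrier of 86.7 kcal/mol in electronic energy at B97-D3/def2-mSVP in the gas phase (above the reactant as the data set optimised it). How do the two sides compare in energy? The calculation gives a reaction energy of 31.1 kcal/mol in electronic energy at B97-D3/def2-mSVP in the gas phase (between the two sides as the data set optimised them). For the back reaction, which closes the ring again, it gives a reverse barrier of 55.7 kcal/mol in electronic energy at B97-D3/def2-mSVP in the gas phase (above the product as the data set optimised it).

In short: a barrier of 86.7 kcal/mol in electronic energy at B97-D3/def2-mSVP in the gas phase (above the reactant as the data set optimised it); C2-H8 and C2-N4 equally far along at the transition state.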